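`CCOc1cc[c:9]([N:5]=[N+:8]=[N-:3])[n:6]c1>>CCOc1cc[c:9]2[n:5][n:8][n:3][n:6]2c1`

`c1coc(-c2cc[c:9]([N:5]=[N+:8]=[N-:3])[n:6]c2)n1>>c1coc(-c2cc[c:9]3[n:5][n:8][n:3][n:6]3c2)n1`

Read from left to right, both reactions drawn here are of one class: each is an azide-tetrazole ring closure.

The single change between the two structures is one substituent on the pyridine ring: the ethoxy member carries an ethoxy group at the place where the oxazol-2-yl member carries an oxazol-2-yl group. The ethoxy group is attached through its oxygen, the oxazol-2-yl group through the oxazole carbon that stands between that ring's oxygen and nitrogen. Each reactant is a pyridine with an azide on C9, the ring carbon bonded to the ring nitrogen N6. The azide is the chain N5, N8, N3: N5 is bonded to C9, N8 is the central nitrogen with a formal positive charge, and N3 is the terminal nitrogen with a formal negative charge. In both reactions the new bond N6-N3 forms, and no bond breaks as drawn. C9-N5 gains double-bond character. The changed group sits on the ring carbon opposite C9, further off from the reacting atoms; one unlabelled ring carbon lies between it and N6. Each product is a tetrazole with its five-membered ring of four nitrogens and one carbon fused to a six-membered ring, and it keeps the member's substituent.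

The barriers are told in electronic energy, in the gas phase; for either member a barrier is the height above the reactant at its lowest located minimum; no lower barrier is named where the two lie within 1.0 kcal/mol; no structure is optimised anew for either level: the geometries are those of B3LYP-D3(BJ)/def2-SVP.

For the ethoxy member the barrier at B3LYP/def2-SVP is 23.1 kcal/mol, for the oxazol-2-yl member it is 21.4 kcal/mol, a gap of 1.7 kcal/mol with the oxazol-2-yl member as the lower.

The barriers at B3LYP-D3(BJ)/def2-SVP are 21.8 kcal/mol for the ethoxy member and 20.8 kcal/mol for the oxazol-2-yl member, a gap of 1.0 kcal/mol: too close to call.

From B3LYP/def2-SVP to B3LYP-D3(BJ)/def2-SVP the ethoxy member's barrier moves by -1.3 kcal/mol and the oxazol-2-yl member's by -0.6 kcal/mol; the oxazol-2-yl member's barrier less the ethoxy member's makes a gap of -1.7 kcal/mol before the change and of -1.0 kcal/mol after, a move of 0.7 kcal/mol.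

For the 424 pairs counted in this class, which 368 reactions make up, the median size of a barrier's move is 0.6 kcal/mol, that of a gap's move 0.1 kcal/mol; 0.1 kcal/mol or less holds for eight of ten gaps; the order that is called at B3LYP/def2-SVP, in 86 pairs, stands at B3LYP-D3(BJ)/def2-SVP in 79, is turned round in none and is too close to call in 7; this pair is among those counted.

If a further pair of this class is in question, carry the gap over from B3LYP/def2-SVP to B3LYP-D3(BJ)/def2-SVP unchanged and allow 0.1 kcal/mol, which covers eight cases of ten; the barriers themselves move at least twice as far: 0.6 kcal/mol in the median against 0.1 kcal/mol; these numbers leave aside how near either level comes to the truth.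

This pair's gap moves by 0.7 kcal/mol, beyond the 0.1 kcal/mol that eight of ten keep; the order of the two is called at B3LYP/def2-SVP and too close to call at B3LYP-D3(BJ)/def2-SVP.

How often such an estimate holds was counted on some computed cases of the class; for further cases it may hold less often.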